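Bonds to make and break in `C=[C:1](C)[CH:5]=O.N[CH:3]=[O:7]>>C=[C:1](C)[C@@H:3](N)[O:7][CH:5]=O`: C1-C3 and C5-O7 form, C1-C5 breaks, and C3-O7 drops to a single bond. This step is classed by the bonds that change in it: a carbon-carbon bond forms, a carbon-oxygen bond forms, a carbon-carbon bond breaks and a carbon-oxygen double bond becomes a single bond; the other members are steps that start from two molecules, taken from a public data set and computed anew, that share this pattern. In the steps of one class the same bonds change and the same ones share an atom; the members have at most 10 non-hydrogen atoms.

One molecule, `C=[C:1](C)[CH:5]=O`, is methacrolein, a four-carbon aldehyde with one carbon-carbon double bond. C1 is its substituted alkene carbon: it carries a methylene end through the double bond, a methyl group and the aldehyde carbon C5. C5 carries one hydrogen and a doubly bonded oxygen, which is a different oxygen from O7. The other molecule, `N[CH:3]=[O:7]`, is formamide: C3 carries an amino group, one hydrogen and O7 as its doubly bonded oxygen. At the saddle point C1, C3, O7 and C5 form a ring of four atoms. In the product, `C=[C:1](C)[C@@H:3](N)[O:7][CH:5]=O`, C1 bears C3 in the place of C5. C3 is now a stereocentre, with four different substituents: the amino group, a hydrogen, O7 and C1. O7 bridges C3 and C5, and C5 is the carbon of a formate ester group.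

Barriers from the separated molecules, in electronic energy, in the gas phase, on geometries optimised at B3LYP-D3(BJ)/def2-SVP. Between B3LYP-D3(BJ)/def2-SVP and ωB97M-V/def2-TZVP this step's barrier moves by +2.9 kcal/mol: from 60.7 kcal/mol to 63.6 kcal/mol. Over 73 steps of the class, computed alike, that change has a median of +3.8 kcal/mol; its middle eight tenths run from +2.1 kcal/mol to +5.8 kcal/mol: this step lies inside that span. The barrier at B3LYP-D3(BJ)/def2-SVP with the class's median added came within 2.0 kcal/mol of the barrier at ωB97M-V/def2-TZVP in eight of ten or more of these steps: allow for as much on a next step of the class. Left as it stands, this step's 60.7 kcal/mol at B3LYP-D3(BJ)/def2-SVP lies 2.9 kcal/mol from its barrier at ωB97M-V/def2-TZVP; the sum with the median, 64.5 kcal/mol, is 0.9 kcal/mol off, within the allowance. This step belongs to the 73 steps counted.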